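`[cH:11]1cc(C(F)(F)F)cc[c:2]1-[c:9]1[n:7]([c:8]([OH:4])nn1)-[c:3]1[c:6](ccc(O)[cH:5]1)[Cl:1]`

A: Start with the neighbours of the moving bond, N7-C3, in this triazole carrying a chlorophenol ring: `[cH:11]1cc(C(F)(F)F)cc[c:2]1-[c:9]1[n:7]([c:8]([OH:4])nn1)-[c:3]1[c:6](ccc(O)[cH:5]1)[Cl:1]`

B: Around N7-C3, C9 bears an aryl ring, C8 bears a hydroxy group, C5 bears a hydrogen and C6 bears a chlorine.

A: What does the motion do?

B: The step is the passage of two linked aromatic rings through a common plane.

A: Which groups meet on the way?

B: Going through the plane brings C8 past C5 and C9 past C6.

A: Where do the figures come from?

B: OrbMol v2 (a neural network potential) supplied both geometries and energies.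

A: A forecast came first, made from the drawing alone. What did it say?

B: The forecaster read the molecule as a biaryl with groups on the flanking positions, one side relieved by the small H5. It judged that the chlorine passing the aryl ring on C9 dominated the barrier, while the hydroxyl meeting H5 added only modest strain and could turn away. It reasoned that the five-membered ring splayed its outer bonds and gave extra room. It also expected the aryl ring on C9 to present its thin face to the chlorine, and the angles at C3, N7 and C9 to bend. Even so, the forecaster judged the large chlorine enough for a substantial barrier, and it set aside the lost conjugation, reasoning that the triazole nitrogen donated poorly into a twisted ring. For the start it pictured the rings as almost perpendicular, held a little short of a right angle by a weak attraction between hydroxyl and chlorine or between the aryl face and the ring.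

A: And the calculation?

B: Barriers count from the first minimum, in gas-phase electronic energy, unless noted. The path climbs to a saddle point 25.2 kcal/mol above the start in electronic energy and gives a barrier of 25.5 kcal/mol in free energy at 298 K, Grimme's treatment of low modes. One initial conformer stands behind the barrier. The forecast of 20.0 kcal/mol for the barrier in electronic energy came out 5.2 kcal/mol too low.

A: What stands behind that figure?

B: The potential approximates ωB97M-V with def2-TZVPD.

A: How do the two ends compare?

B: End minus start comes to 0.0 kcal/mol in electronic energy, and the two count as level. In free energy at 298 K the end lies at 0.1 kcal/mol against the start.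

A: And the rings?

B: Before the turn the angle between the two ring planes is about 70°, at the saddle point 1°, after the turn about 70°. The forecast of 78° for the twist at the start was about 8° too wide. The torsion C8-N7-C3-C6 is 180° at the transition state.

A: Which contacts tighten?

B: On the edge where C8 faces C5, the closest contact at the saddle point is O4···H5 at 1.87 Å. At the transition state, where C9 meets C6, C2···Cl1 is down to 2.87 Å.

A: What gives way in the framework?

B: N7-C3 is 1.46 Å in the transition state, against 1.42 Å before the turn and 1.42 Å after the turn. At the saddle point the angle N7-C3-C5 comes to 117°; it is 119° before the turn and 119° after the turn. C9-C2 turns as well on the way.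

A: Does this cover the other passage?

B: The passage with C8 facing C6 was not computed.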